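Groups at the reacting atoms: the alkyne `[CH:1]#[C:6]C(C)(C)C(F)(F)F` is terminal, with C1 carrying one hydrogen and C6 carrying a quaternary carbon, and that carbon bears two methyl groups and a trifluoromethyl group. The partner `C[S:2][OH:5]` has S2 bearing a methyl group and O5, and O5 bearing H5. With labels, the step is `CC(C)(C(F)(F)F)[C:6]#[CH:1].C[S:2][OH:5]>>CC(C)(C(F)(F)F)[C:6](=[CH2:1])[S@@:2](C)=[O:5]`.

The step drawn here, read from left to right, is a syn addition of a sulfenic acid to an alkyne over five centres, giving the vinyl sulfoxide.

H5 is the hydrogen that moves: O5-H5 breaks and C1-H5 forms. S2 attaches to the inner alkyne carbon, where C6-S2 forms. C1-C6, drawn triple in the alkyne, is drawn double in the product `[CH2:1]=[C:6]([S@@:2](C)=[O:5])C(C)(C)C(F)(F)F`. C1 is now a methylene end, bearing the former H5 and its original hydrogen. C6 bears S2, C1 and the quaternary carbon. S2 bears the methyl group, C6 and O5, with O5 drawn double to S2 and S2 drawn with a defined configuration.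

Barriers from the separated molecules, in electronic energy, in the gas phase, on geometries optimised at B3LYP-D3(BJ)/def2-SVP. This step's barrier is 13.5 kcal/mol at M06-2X/def2-TZVP and 13.1 kcal/mol at ωB97M-V/def2-TZVP: it moves by -0.4 kcal/mol. Computed alike, 338 steps of its class show a median move of -0.6 kcal/mol; eight of ten of those steps lie between -1.1 kcal/mol and -0.3 kcal/mol: this step lies inside that span. The barrier at ωB97M-V/def2-TZVP of a next step computed alike is estimated by its barrier at M06-2X/def2-TZVP with the class's median added, give or take 0.5 kcal/mol: in the class itself that held for eight of ten or more of the steps. Taken as it is, this step's barrier at M06-2X/def2-TZVP misses the one at ωB97M-V/def2-TZVP by 0.4 kcal/mol; with the median added it reads 12.9 kcal/mol and misses by 0.2 kcal/mol: within the allowance. The 338 steps counted include this step.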